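Two bonds have to be made in `O=C[C:8]#[N+:3][S-:7].CC(C)(C)[C:1]#[CH:2]>>CC(C)(C)[c:1]1[s:7][n:3][c:8](C=O)[cH:2]1`: C8-C2 and S7-C1. Each of them joins an atom of one partner to an atom of the other. Nothing on the drawing has to break outright. C8-N3 and C2-C1 are both drawn as triple bonds on the left, and both are still there on the right, as bonds of the new ring. The step drawn here, read from left to right, is a 1,3-dipolar cycloaddition of a nitrile sulfide to an alkyne.

Look at what each partner brings. In `O=C[C:8]#[N+:3][S-:7]` the atoms C8, N3 and S7 form a short chain, with a formal plus charge on N3 and a formal minus charge on S7, and an aldehyde group stands on C8. That chain supplies three ring atoms. In `[CH:2]#[C:1]C(C)(C)C` the alkyne supplies two: C1, which carries the tert-butyl group, and C2, which carries a hydrogen. The drawn product `CC(C)(C)c1cc(C=O)ns1` has a five-membered ring. Reading around that ring, sulfur is bonded to the carbon with the tert-butyl group and nitrogen is bonded to the carbon with the aldehyde group, and the ring carbon with the hydrogen lies between those two substituted carbons.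

Anyone planning to make this ring has a few plain questions. How high is the climb to the transition state? Where along the path does that transition state lie? Do the two new bonds form together, or one after the other? And how much energy lies between the two ends of the path?

The level is B3LYP-D3(BJ)/def2-SVP in the gas phase and the energies are given in electronic energy, unless something else is named; a barrier is counted from the complex of the two partners. By bond order is meant the Wiberg bond order in the IAO basis.

Begin with the two pairs of atoms that have to end up bonded, C8 with C2 and S7 with C1. In the calculation, 1% into the stretch of the path in which the bonds change, the electronic energy at B3LYP-D3(BJ)/def2-SVP in the gas phase stands at 4.4 kcal/mol above the complex of the two partners; C8-C2 is 2.41 Å long (bond order 0.10), S7-C1 is 3.59 Å long (0.05).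

Now to the top of the climb. The transition state comes at 13% of the stretch of the path in which the bonds change. Judged by how far the bond changes have come, the transition state is early. That transition state stands at the top of a barrier in electronic energy above the complex of the two partners at B3LYP-D3(BJ)/def2-SVP in the gas phase that comes to 6.3 kcal/mol. Beside it stands a barrier in electronic energy above the complex of the two partners at ωB97M-V/def2-TZVP//B3LYP-D3(BJ)/def2-SVP in the gas phase that comes to 10.5 kcal/mol.

Next come the two new bonds and the way they share the work. Along the path S7-C1 lags behind C8-C2. C8-C2 is half changed at 24% of the stretch of the path in which the bonds change, and S7-C1 is half changed at 55% of that stretch.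

Go on to the far end of the stretch, and look once more at the same two pairs of atoms, at their distances and bond orders there. The calculation has it that 99% into the stretch of the path in which the bonds change, the electronic energy at B3LYP-D3(BJ)/def2-SVP in the gas phase stands at 71.5 kcal/mol below the complex of the two partners; C8-C2 is 1.44 Å long (bond order 1.18), S7-C1 is 1.90 Å long (1.07). The point at 99% of that stretch is not the path's end: its energy stands 9.0 kcal/mol above the minimum at the product end of the path. The step as a whole has a reaction energy of -80.5 kcal/mol in electronic energy between the minima at the two ends of the path at B3LYP-D3(BJ)/def2-SVP in the gas phase. On the same geometries the more reliable ωB97M-V/def2-TZVP gives this step a reaction energy of -90.8 kcal/mol.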